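Which bonds are made and which are broken when the left side of `CCC[C:6](/[CH:4]=[C:2](/C)[O:3][C:8](C)=O)=[N:1]\C>>CCC/[C:6](=[CH:4]/[C:2](C)=[O:3])[N:1](C)[C:8](C)=O` becomes the right side, and what is each of the two molecules?

N1-C8 has to be made and O3-C8 has to be broken. The step drawn here, read from left to right, is a 1,5-shift of an acyl group from oxygen to nitrogen.

The reactant, `CCC[C:6](/[CH:4]=[C:2](/C)[O:3][C:8](C)=O)=[N:1]\C`, is an imine and an enol ester in one molecule. Counted along its chain, O3, C2, C4, C6 and N1 are five atoms, with O3 and N1 at the two ends. The double bonds of this chain lie at N1-C6 and C4-C2. O3 is the ester oxygen that joins C2 to C8, and C8 is the carbonyl carbon of an acetyl group. N1 is the imine nitrogen and carries a methyl group. C6 bears a propyl chain, and C2 bears a methyl group.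

The product, `CCC/[C:6](=[CH:4]/[C:2](C)=[O:3])[N:1](C)[C:8](C)=O`, is a ketone and an amide in one molecule. The acetyl group stands on N1 here, which makes N1 an amide nitrogen, and O3 is the ketone oxygen. N1-C6 drops to a single bond, and C4-C2 drops to a single bond. C6-C4 rises to a double bond, and C2-O3 rises to a double bond.

In this class one molecule becomes another; each reaction energy is the difference between the reactant and the product, each at its lowest located minimum: what the product side has, less what the reactant side has; everything here is at B3LYP-D3(BJ)/def2-SVP in the gas phase, the geometries and harmonic frequencies too. The electronic reaction energy of this step, -10.6 kcal/mol, becomes -10.4 kcal/mol with zero-point energy: the correction amounts to +0.2 kcal/mol. Zero-point energy is what vibrations hold even at absolute zero; no molecule is gained or lost here, so the correction reflects stiffer or softer vibrations, not more or fewer of them. For the 14,077 computed steps of whatever class in which one molecule becomes another, the largest with 26 non-hydrogen atoms, the corrections have their median at 0.0 kcal/mol; -0.9 kcal/mol to +1.8 kcal/mol holds four in five; for a step whose class is not counted, that gives: the electronic reaction energy as it stands, margin 1.8 kcal/mol. In this class by itself 156 steps are counted: a median correction of +0.8 kcal/mol, with four in five from +0.3 kcal/mol to +1.3 kcal/mol; this step's own correction lies under that range. The class's rule gives a further step's reaction energy with zero-point energy as its electronic reaction energy plus 0.8 kcal/mol, give or take 0.5 kcal/mol (how far that range reaches from its median); a margin here is on the correction alone, not on the reaction energy's own accuracy. Here the rule by the count of molecules leaves -10.6 kcal/mol as it stands, and the calculation gives -10.4 kcal/mol: a gap of 0.2 kcal/mol, inside that rule's margin of 1.8 kcal/mol. The class's rule yields -10.6 kcal/mol plus 0.8 kcal/mol, that is -9.8 kcal/mol, and leaves 0.6 kcal/mol to the computed -10.4 kcal/mol: outside the class's margin of 0.5 kcal/mol; here the coarser rule comes nearer.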